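The heavy atoms of the bonds to be made and broken carry their labels in `C[C:1]#[C:4]C.Brc1ccc([S:5][OH:9])cc1>>C/[CH:1]=[C:4](\C)[S@:5](c1ccc(Br)cc1)=[O:9]`: C1-H9 and C4-S5 form, and O9-H9 breaks. The step drawn here, read from left to right, is a syn addition of a sulfenic acid to an alkyne over five centres, giving the vinyl sulfoxide. The alkyne `C[C:1]#[C:4]C` has its triple bond between C1 and C4, and each of these two carbons bears one methyl group and no hydrogen. The sulfenic acid `[OH:9][S:5]c1ccc(Br)cc1` has S5 bound to a benzene ring and to O9, and O9 bears H9, the one hydrogen that takes part. The benzene ring carries a bromine atom opposite S5. C1-C4, drawn triple in the alkyne, is drawn double in the product `C/[CH:1]=[C:4](\C)[S@@:5](=[O:9])c1ccc(Br)cc1`. What is new there: C1 bears the former H9 beside its methyl group, C4 bears S5 beside its methyl group, and S5, now bound to three atoms, has O9 drawn as a doubly bound oxygen. H9 and S5 stand on one side of the C1-C4 double bond, the two methyl groups stand on the other, and S5 is a stereocentre as drawn. In the steps of this class two molecules meet at the saddle point; either barrier is a height above the separated molecules; energies, harmonic frequencies and geometries are from B3LYP-D3(BJ)/def2-SVP, gas phase. A barrier with zero-point energy is the electronic barrier plus the change in the energy that vibrations retain at absolute zero. A barrier of 8.4 kcal/mol with zero-point energy stands beside this step's electronic barrier of 9.9 kcal/mol: the correction is -1.5 kcal/mol. The class is counted over 338 steps: their median correction is -1.3 kcal/mol, and four in five of them fall between -1.6 kcal/mol and -0.7 kcal/mol; the step told here lies inside that range. The class's lesson for a further step: electronic barrier less 1.3 kcal/mol for the barrier with zero-point energy; a margin of 0.6 kcal/mol covered at least four in five counted steps. Checked on this step itself: 8.6 kcal/mol from the rule, 8.4 kcal/mol from the calculation, a distance of 0.2 kcal/mol, inside the margin.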